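How much does the barrier of this step depend on the kind of calculation, and what do I allow for on a next one like it?

Read the groups on and next to the reacting atoms straight off the reaction: `C=C[CH:2]=[C:5]=O.C1CO[CH:9]=[CH:4]C1>>C=C[C@@H:2]1[C:5](=O)[C@H:4]2CCCO[C@@H:9]12`. The step drawn here, read from left to right, is a [2+2] cycloaddition of a ketene with an alkene to a cyclobutanone.

The ketene is `C=C[CH:2]=[C:5]=O`. Its chain of double bonds runs from C2 through C5 to the oxygen. C5 carries that oxygen, and C2 carries one hydrogen and a vinyl group. The alkene is `[CH:4]1=[CH:9]OCCC1`, a six-membered ring of five carbons and one oxygen, with its double bond between C4 and C9. C9 carries one hydrogen and is bonded directly to the ring oxygen. C4 carries one hydrogen and a methylene group of the ring, and three methylene groups in a row link C4 round to that oxygen.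

Two bonds form: C2 joins C9 in the new bond C2-C9, and C5 joins C4 in the new bond C5-C4. C2-C5 drops to a single bond, and C4-C9 drops to a single bond. The carbon-oxygen double bond at C5 and the vinyl group stand as drawn on both sides.

New in the product, `C=C[C@@H:2]1[C:5](=O)[C@H:4]2CCCO[C@@H:9]12`, is a four-membered ring of C2, C5, C4 and C9, fused to the six-membered ring along C4-C9. In it C5 is a ketone carbon, C2 bears its hydrogen and the vinyl group, C4 its hydrogen and the ring methylene group, and C9 its hydrogen and the ring oxygen. C2, C4 and C9 are drawn with a defined configuration.

Electronic energies in the gas phase, barriers from the separated molecules; both levels on geometries from B3LYP-D3(BJ)/def2-SVP. +3.0 kcal/mol: by so much this step's barrier moves from B3LYP-D3(BJ)/def2-SVP, 11.6 kcal/mol, to B3LYP-D3(BJ)/def2-TZVP, 14.6 kcal/mol. Of its class 87 steps are computed alike: for them that move has a median of +2.9 kcal/mol, and eight of ten lie between +2.0 kcal/mol and +4.0 kcal/mol: this step lies inside that span. For a next step of this class computed alike: add the class's median to the barrier at B3LYP-D3(BJ)/def2-SVP and allow for 1.1 kcal/mol: in eight of ten or more of these steps the sum lay that near the barrier at B3LYP-D3(BJ)/def2-TZVP. For this step the sum is 14.5 kcal/mol and the barrier at B3LYP-D3(BJ)/def2-TZVP 14.6 kcal/mol: 0.1 kcal/mol apart, within the allowance; with nothing added the two barriers lie 3.0 kcal/mol apart; this step is one of the 87 steps counted.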